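`CCC(N)(N)[CH:9](O)[OH:1]`

Question: what has to be made and broken at H1-H9, C9-H9, O1-H1 and C9-O1 in `CCC(N)(N)[CH:9](O)[OH:1]>>CCC(N)(N)[C:9](O)=[O:1].[H][H]`, and what margin belongs on the barrier of a further step of its class? The class of this step gathers steps that start from one molecule, drawn from two public data sets and recomputed at one level, in each of which, as here, a hydrogen-hydrogen bond forms, a carbon-hydrogen bond breaks, a hydrogen-oxygen bond breaks and a carbon-oxygen single bond becomes a double bond. Membership goes by the changing bonds and by which of them share an atom, not by what else the molecule bears; the largest member has 9 non-hydrogen atoms.

The reactant is a geminal diol on an unbranched chain of four carbons, and it carries no formal charge. An ethyl group stands at one end of the chain. The next carbon bears two amino groups and is joined to C9, the other end of the chain. Four groups stand on C9: the hydrogen H9, the oxygen O1, a second hydroxyl group and the diamino carbon. O1 is a hydroxyl oxygen that bears the hydrogen H1. H1 and H9 stand on neighbouring atoms, with the single bond C9-O1 between them. Two bonds break, C9-H9 and O1-H1, and the one bond that forms is H1-H9, between the two hydrogens of those bonds. At the saddle point the reacting atoms H1, H9, C9 and O1 form a ring of four atoms. Two molecules stand on the product side. One is dihydrogen, in which H1 and H9 bear only each other. The other is a carboxylic acid: C9-O1 rises to a double bond, C9 bears no hydrogen, and O1 bears C9 alone.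

In this class one molecule passes through the saddle point; level, geometries and harmonic frequencies: B3LYP-D3(BJ)/def2-SVP; an ideal gas, 298.15 K, 1 atm; barriers count from the minimum at the reactant end of the path. Zero-point energy, thermal enthalpy and entropy all change on the way up; the first two changes, and minus the temperature times the third, make the electronic barrier a free energy of activation. In free energy the barrier of this step reads 71.5 kcal/mol, in electronic energy 78.2 kcal/mol: they differ by the correction, -6.7 kcal/mol. By itself the entropy term is -0.2 kcal/mol: on one molecule's way to the saddle point, translation and nearly all rotation stay as they were. Over 102 counted steps of the class: a median correction of -5.9 kcal/mol, -6.9 kcal/mol to -5.4 kcal/mol for four in five; this step's correction lies inside that range. An estimate for a further step of the class: its electronic barrier with 5.9 kcal/mol taken off, give or take 1.0 kcal/mol; at least four counted steps in five bear that out. Here: 72.3 kcal/mol with the median correction, 71.5 kcal/mol by the calculation: 0.8 kcal/mol apart, inside the margin.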